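In `[CH:5]#[N+:9][O-:8].FC(F)(F)Oc1ccc([C:1]#[N:3])cc1>>FC(F)(F)Oc1ccc(-[c:1]2[o:8][n:9][cH:5][n:3]2)cc1`, you have two bonds to make, C5-N3 and O8-C1; and what do you have to break outright? Every pair of atoms bonded on the left stays bonded on the right. The step drawn here, read from left to right, is a 1,3-dipolar cycloaddition of a nitrile oxide to a nitrile.

Take the left side one molecule at a time. The smaller molecule is the parent nitrile oxide, three heavy atoms joined in the order C5, N9, O8. C5 carries one hydrogen and a triple bond to N9; N9 carries the formal positive charge and a single bond to O8; O8 carries the formal negative charge and has no other bond.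

The partner is a benzonitrile. Where are its reacting atoms? They are the cyano group, C1 triple-bonded to N3. C1 bears the benzene ring, and N3 bears nothing beyond C1. Para to the cyano group on that six-membered ring sits a trifluoromethoxy group, an oxygen bridging the ring and a carbon with three fluorines. Its atoms carry no labels, and its bonds stay as drawn.

How do the ends pair up? C5, the carbon end of the nitrile oxide, bonds to N3, and O8, the oxygen end, bonds to C1; N9 stands in the middle and takes no new partner. At the saddle point the reacting atoms form a ring of five atoms.

What do you get on the right? A new oxadiazole ring of five atoms, closed by C5-N3 and O8-C1, with C5-N9 and N3-C1 now drawn as ring bonds in place of triple bonds. The formal charges are gone; C5 keeps its hydrogen, and C1 keeps the benzene ring and now also bears O8.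

Gas phase, electronic energies, barriers from the separated molecules; the geometries come from B3LYP-D3(BJ)/def2-SVP. 11.8 kcal/mol at B3LYP-D3(BJ)/def2-SVP, 15.5 kcal/mol at ωB97M-V/def2-TZVP: this step's barrier moves by +3.7 kcal/mol between the two. In its class, 32 steps computed alike, the same change comes to +3.8 kcal/mol in the median and to between +3.2 kcal/mol and +4.5 kcal/mol in eight of ten: this step lies inside that span. A next step of this class computed alike: its barrier at B3LYP-D3(BJ)/def2-SVP plus the class's median, give or take 0.7 kcal/mol, is what to expect at ωB97M-V/def2-TZVP: it held in eight of ten or more of these steps. For this step the sum is 15.6 kcal/mol and the barrier at ωB97M-V/def2-TZVP 15.5 kcal/mol: 0.1 kcal/mol apart, within the allowance; with nothing added the two barriers lie 3.7 kcal/mol apart; this step is itself among the 32 steps counted.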